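Start with what sits on the reacting atoms. In the azide `C[N:2]=[N+:8]=[N-:7]` a methyl group sits on N2, one of the two end nitrogens. N8, the middle nitrogen, carries a formal plus charge, and N7, the other end nitrogen, carries a formal minus charge and no group. In the alkyne `[CH:6]#[C:5]c1cccc(C#N)c1` the two triple-bonded carbons differ: C5 is joined to a benzene ring, and C6 carries one hydrogen. That ring also bears a cyano group, one ring carbon away from the ring carbon that holds C5. The cyano group is drawn the same on both sides of the arrow.

With labels, the change is drawn as `C[N:2]=[N+:8]=[N-:7].N#Cc1cccc([C:5]#[CH:6])c1>>C[n:2]1[n:8][n:7][cH:6][c:5]1-c1cccc(C#N)c1`. The step drawn here, read from left to right, is a 1,3-dipolar cycloaddition of an azide to an alkyne. Two bonds form, N2-C5 and N7-C6. The product `C[n:2]1[n:8][n:7][cH:6][c:5]1-c1cccc(C#N)c1` holds a five-membered ring of three nitrogens and two carbons. The methyl group stays on N2 and the benzene ring stays on C5, so those two groups end up on neighbouring ring atoms. N8 ends up as the ring atom between N2 and N7. C5-C6 is drawn as a triple bond in the alkyne and as a ring bond in the product.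

A drawing tells me which atoms have to join; it gives no price for joining them, and that price is what I want from the calculation. Energies are given in electronic energy at B3LYP-D3(BJ)/def2-SVP in the gas phase, unless something else is named, and a barrier is counted from the complex of the two partners. Charges are IAO charges and bond orders are Wiberg bond orders in the IAO basis.

Watch the pairs N2 and C5, N7 and C6: at 3% of the stretch of the path in which the bonds change the electronic energy at B3LYP-D3(BJ)/def2-SVP in the gas phase is 12.6 kcal/mol above the complex of the two partners, with N2-C5 at 2.48 Å (bond order 0.07), N7-C6 at 2.46 Å (0.08).

How high is the barrier? The calculation finds a 19.2 kcal/mol barrier in electronic energy above the complex of the two partners at B3LYP-D3(BJ)/def2-SVP in the gas phase. Beside it stands a 23.2 kcal/mol barrier in electronic energy above the complex of the two partners at ωB97M-V/def2-TZVP//B3LYP-D3(BJ)/def2-SVP in the gas phase.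

Where does the transition state lie? The transition state lies at 30% of the stretch of the path in which the bonds change.

How far have N2-C5 and N7-C6 come at that spot? The two forming bonds have made 22% of their change in bond order at the transition state, on average: by that measure (under 40% early, over 60% late) it is early; where it lies on the way, in per cent of the stretch, is another measure. Along the path the bonds change in one stage.

Past the barrier, look at N2-C5 and N7-C6 again: at 97% of the stretch of the path in which the bonds change the electronic energy at B3LYP-D3(BJ)/def2-SVP in the gas phase is 52.7 kcal/mol below the complex of the two partners, with N2-C5 at 1.48 Å (bond order 1.13), N7-C6 at 1.39 Å (1.30). The point at 97% of that stretch is not the path's end: its energy stands 14.8 kcal/mol above the minimum at the product end of the path. The calculation gives a -67.5 kcal/mol reaction energy in electronic energy between the minima at the two ends of the path at B3LYP-D3(BJ)/def2-SVP in the gas phase.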